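The question: how high is the barrier of the step `c1cc(-c2c3c(sc2[N+:5]([O-:8])=O)[nH]c(=O)c(C#N)c3[O-])ccc1.[CH3:9][Br:1]>>s1c2c(c(c(C#N)c(=O)[nH]2)[O-])c(c1[N+:5]([O:8][CH3:9])=O)-c1ccccc1.[Br-:1]`, and how many different numbers can its one saddle point carry?

O8-C9 forms and C9-Br1 breaks. In the substrate O8 is a negatively charged oxygen of the nitro group on N5, and the ring oxygen on the other ring bears a negative charge as well. In the bromomethane C9 carries three hydrogens and Br1. In the product O8 bears the methyl group, C9 and Br1 are no longer bonded, and bromide stands apart. The drawing shows a displacement of halide from an alkyl halide by an anion.

Two things are open. Which kind of energy does a quoted barrier belong to? From which zero is it counted?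

A plain reference case comes first, and the scale is gas-phase electronic energy, from the isolated molecules, if nothing else is said. Both geometries and energies come from OrbMol v2, which is a neural network potential. For this saddle point the calculation yields a barrier that comes to 29.0 kcal/mol in electronic energy above the isolated molecules. A single initial conformer underlies the barrier.

Now the kind of energy. The treatment of low modes after Grimme gives each vibration an entropy between that of a harmonic oscillator and that of a free rotor, closer to the rotor the softer the vibration, while zero-point energy and enthalpy stay harmonic. With that treatment in place, free energy (low modes after Grimme, at 298 K and 1 atm) instead of electronic energy raises the barrier measured from the separate molecules by 12.0 kcal/mol. The saddle point then has a barrier that comes to 41.0 kcal/mol in free energy above the separate molecules.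

Now the zero. Two partners offer two of them: the molecules apart, and the pair that they form. Counting from the complex of the two partners instead of the isolated molecules adds 5.1 kcal/mol to the electronic barrier. The same saddle point carries a barrier that comes to 34.1 kcal/mol in electronic energy above the two partners' complex. The calculation also places on it a barrier that comes to 35.9 kcal/mol in free energy above the complex of both partners. The potential was fitted to ωB97M-V/def2-TZVPD.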